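What can be read off the drawing before any energy is asked for? In `COC(=O)[c:10]1[cH:7]cc[c:2]([O:8][CH2:11][CH:9]=[CH2:1])[cH:4]1` the ether oxygen O8 sits on ring carbon C2 and carries an allyl group through C11. C4, the ring carbon next to C2, bears a hydrogen, and its other neighbour C10 carries the methyl ester group. In `COC(=O)[C:10]1=[CH:7]C=C[C:2](=[O:8])[C@H:4]1[CH2:1][CH:9]=[CH2:11]` the allyl group is attached to C4 through C1. The bond C4-C1 forms and O8-C11 breaks. C2-O8 rises to a double bond, and so does C11-C9, while C9-C1 drops to a single bond. Six of the labelled atoms make a ring at the transition state, in a boat shape.

How high would one put the saddle point from the structures alone? The forecaster reasoned that the ring must give up its aromatic stabilisation on the way up, so that the barrier should start high. It thought the boat would add an eclipsing penalty between the allyl fragment and the ring edge. The forecaster judged that the ester group draws electron density from the ring and should add a further increment. For the reaction energy, the forecaster argued that the new carbonyl and the diene would not repay the lost stabilisation. It reasoned that conjugation of the ester with the diene and a stronger new carbon-carbon bond should moderate the cost.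

Which convention has to be fixed before a number means anything? Here it is: what follows is electronic energy at ωB97M-V/def2-TZVP on geometries from B3LYP-D3(BJ)/def2-SVP in the gas phase wherever nothing else is named, with each barrier counted from the reactant at its lowest located minimum. The saddle point then stands at a barrier in electronic energy above the reactant at its lowest located minimum at ωB97M-V/def2-TZVP//B3LYP-D3(BJ)/def2-SVP in the gas phase that comes to 43.7 kcal/mol. On that height, the blind forecast of 39.0 kcal/mol for the barrier in electronic energy above the reactant at its lowest located minimum at ωB97M-V/def2-TZVP//B3LYP-D3(BJ)/def2-SVP in the gas phase lies 4.7 kcal/mol under the calculated value. The blind forecast of 6.0 kcal/mol for the reaction energy in electronic energy between the separate, relaxed molecules of the two sides at ωB97M-V/def2-TZVP//B3LYP-D3(BJ)/def2-SVP in the gas phase lies 3.6 kcal/mol under the calculated value.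

From which starting point is this counted? The path's own end offers a barrier in electronic energy above the minimum at the reactant end of the path at ωB97M-V/def2-TZVP//B3LYP-D3(BJ)/def2-SVP in the gas phase that comes to 43.7 kcal/mol.

What do the vibrations do to the number? With zero-point energy, going from electronic energy to electronic energy with zero-point energy at B3LYP-D3(BJ)/def2-SVP in the gas phase lowers the barrier, counted from the reactant at its lowest located minimum, by 1.8 kcal/mol. For enthalpy, going from electronic energy to enthalpy at B3LYP-D3(BJ)/def2-SVP in the gas phase lowers the barrier, counted from the reactant at its lowest located minimum, by 2.0 kcal/mol. Next, going from electronic energy to free energy (harmonic, 1 atm) at B3LYP-D3(BJ)/def2-SVP in the gas phase moves the barrier, counted from the reactant at its lowest located minimum, by 0.9 kcal/mol, which counts as about the same.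

How are the softest vibrations handled? After Grimme, each vibration's entropy lies between that of a harmonic oscillator and that of a free rotor, closer to the rotor the softer the vibration, while zero-point energy and enthalpy stay harmonic. That treatment yields a barrier in free energy (low modes after Grimme, 1 atm) above the reactant at its lowest located minimum at ωB97M-V/def2-TZVP//B3LYP-D3(BJ)/def2-SVP in the gas phase that comes to 42.4 kcal/mol. With the other standard state the calculation has a barrier in free energy (low modes after Grimme, 1 M) above the reactant at its lowest located minimum at ωB97M-V/def2-TZVP//B3LYP-D3(BJ)/def2-SVP in the gas phase that comes to 42.4 kcal/mol.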